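`C[C:2]1=[CH:1][S:9][C@H:6]1c1ccco1>>C/[C:2]([CH:1]=[S:9])=[CH:6]\c1ccco1` and `CC(C)O[C@@H:6]1[C:2](C)=[CH:1][S:9]1>>CC(C)O/[CH:6]=[C:2](\C)[CH:1]=[S:9]`.

The two reactions shown share their class: either one, taken from left to right as drawn, is a four-electron ring opening of a 2H-thiete.

The 2-furyl member and the isopropoxy member share the same core. On the left-hand side of each stands a four-membered ring of S9, C1, C2 and C6. C1 and C2 are joined by a double bond, C2 carries a methyl group, and S9 links C1 to C6. On the right-hand side of each, the ring is gone and an open chain runs from S9 through C1 and C2 to C6. The S9-C6 bond is lost. S9-C1 rises to a double bond, C2-C6 rises to a double bond, and C1-C2 drops to a single bond. The one group that is changed stands on C6. In the 2-furyl member, C6 carries a furan ring through one of its ring carbons; in the isopropoxy member, C6 carries an isopropyl group through oxygen. The group therefore sits directly on an atom whose bonds change, on both sides of the arrow. On the left-hand side, its carbon C6 is bonded to S9 and C2. On the right-hand side, C6 is the end of the chain opposite S9, and it is double-bonded to C2.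

The reaction energies compared are electronic ones, for the gas phase; two reaction energies within 1.0 kcal/mol of each other are too close to call; otherwise the more negative one is named as the lower; reactants and products keep the structures optimised at B3LYP-D3(BJ)/def2-SVP, at whichever level their energy is computed; a reaction energy is, for both members, the difference between the reactant and the product, each at its lowest located minimum, left-hand side subtracted from right-hand side.

The reaction energies at B3LYP-D3(BJ)/def2-SVP are -15.6 kcal/mol (the 2-furyl member) and -15.8 kcal/mol (the isopropoxy member), 0.2 kcal/mol from each other: no lower member is named.

At ωB97M-V/def2-TZVP the 2-furyl member shows a reaction energy of -7.1 kcal/mol, the isopropoxy member one of -9.6 kcal/mol; the two differ by 2.5 kcal/mol, with the isopropoxy member the lower.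

The difference, the isopropoxy member's reaction energy less the 2-furyl member's, is what a formal exchange would cost or give: the isopropoxy member's reaction forwards together with the 2-furyl member's backwards.

The shifts from B3LYP-D3(BJ)/def2-SVP to ωB97M-V/def2-TZVP are +8.5 kcal/mol (the 2-furyl member) and +6.2 kcal/mol (the isopropoxy member); with its sign, the difference is -0.2 kcal/mol before and -2.5 kcal/mol after the change, 2.3 kcal/mol apart.

Within the class (54 counted pairs from 45 reactions), a pair's difference changes by a median of 1.0 kcal/mol, against 6.2 kcal/mol for a reaction energy alone, both as sizes; in eight pairs out of ten the change is 1.8 kcal/mol or less; a lower member is named at B3LYP-D3(BJ)/def2-SVP in 40 pairs; at ωB97M-V/def2-TZVP that member stays lower in 35, gives way in none, and the call is too close in 5; this pair was itself counted.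

If a further pair from the class is to be judged, no correction is applied: the difference at B3LYP-D3(BJ)/def2-SVP is taken over at ωB97M-V/def2-TZVP, and eight times out of ten that misses by 1.8 kcal/mol or less; the ranking is kept in 35 of 40 ranked pairs; the 1.0 kcal/mol of a difference compares with 6.2 kcal/mol for a reaction energy on its own: at least double; whether either level is right in itself, these counts do not say.

This pair: a change of 2.3 kcal/mol in the difference, outside the 1.8 kcal/mol that covers eight pairs in ten; at B3LYP-D3(BJ)/def2-SVP no lower member can be named, while at ωB97M-V/def2-TZVP the isopropoxy member lies lower.

How often such an estimate holds was counted on some computed cases of the class; for further cases it may hold less often.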